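`CC(C)/[N:9]=[CH:7]/[O:8][C:3](C)=O>>CC(C)[N:9]([C:3](C)=O)[CH:7]=[O:8]`

`C[C:3](=O)[O:8]/[CH:7]=[N:9]/c1ccccc1Cl>>C[C:3](=O)[N:9](c1ccccc1Cl)[CH:7]=[O:8]`

The two reactions shown share their class: either one, taken from left to right as drawn, is a Mumm rearrangement.

The isopropyl member and the 2-chlorophenyl member share one reacting core, and the same atom labels apply to each. On the left-hand side of either reaction stands a single starting material: an acetyl group, with C3 as its carbonyl carbon, is bonded through O8 to C7, a carbon bearing one hydrogen, and C7 is double-bonded to N9. On the right-hand side stands one molecule with the same atoms: N9 carries three carbon substituents, namely the acetyl group through C3, a formyl group made up of C7 and O8, and the group that varies. The right-hand side has a new N9-C3 bond, and the O8-C3 bond is gone. C7-O8 rises to a double bond and C7-N9 drops to a single bond. The one change from member to member is the group on N9: an isopropyl group in the isopropyl member, a 2-chlorophenyl group in the 2-chlorophenyl member. It stands on N9 on both sides, so it sits directly on an atom whose bonds change. The isopropyl group is joined to N9 through the carbon bearing its two methyl groups, the 2-chlorophenyl group through a ring carbon, with the chlorine on the neighbouring ring carbon.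

Only the level changes; the reaction energies stay electronic and in the gas phase; structures are not part of the comparison: reactants and products are those optimised at B3LYP-D3(BJ)/def2-SVP for both levels; right-hand side less left-hand side, taken between the reactant and the product, each at its lowest located minimum: that is either member's reaction energy; two reaction energies within 1.0 kcal/mol of each other are too close to call; otherwise the more negative one is named as the lower.

For the reaction energy at B3LYP/def2-SVP the calculation returns -13.3 kcal/mol for the isopropyl member and -15.8 kcal/mol for the 2-chlorophenyl member; the two differ by 2.5 kcal/mol, with the 2-chlorophenyl member the lower.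

At B3LYP-D3(BJ)/def2-SVP the reaction energy of the isopropyl member is -16.6 kcal/mol and that of the 2-chlorophenyl member -18.3 kcal/mol; the difference comes to 1.7 kcal/mol, and the lower value belongs to the 2-chlorophenyl member.

Run the 2-chlorophenyl member's reaction forwards and the isopropyl member's backwards, on paper: the energy of that exchange is the 2-chlorophenyl member's reaction energy less the isopropyl member's.

From B3LYP/def2-SVP to B3LYP-D3(BJ)/def2-SVP, -3.3 kcal/mol is the shift of the isopropyl member's reaction energy and -2.5 kcal/mol that of the 2-chlorophenyl member's: the difference goes from -2.5 kcal/mol to -1.7 kcal/mol, a change of 0.8 kcal/mol.

The count for this class covers 136 pairs built from 109 reactions: the median sizes are 2.5 kcal/mol for the shift of a reaction energy and 0.8 kcal/mol for the change of a difference; in eight pairs out of ten the change stays at 1.3 kcal/mol or less; of 104 pairs with a lower member at B3LYP/def2-SVP, that member is still the lower at B3LYP-D3(BJ)/def2-SVP in 93, the other one in none, and the call is too close in 11; this pair is part of that count.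

In the case of one more pair from this class, the difference at B3LYP/def2-SVP serves as the estimate at B3LYP-D3(BJ)/def2-SVP, to within 1.3 kcal/mol eight times out of ten; of the 104 ranked pairs the ranking survives in 93; the 0.8 kcal/mol of a difference compares with 2.5 kcal/mol for a reaction energy on its own: at least double; whether either level is right in itself, these counts do not say.

For this pair the rule is off by 0.8 kcal/mol, a miss within the 1.3 kcal/mol that covers eight pairs in ten; at B3LYP/def2-SVP as at B3LYP-D3(BJ)/def2-SVP, the lower reaction energy belongs to the 2-chlorophenyl member.

How often such an estimate holds was counted on some computed cases of the class; for further cases it may hold less often.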